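`O=[C:2]=[CH:6]Br.FC(F)(F)c1cccc([CH:4]=[O:7])c1`

Start with what sits where. C6 carries the bromine and one hydrogen and is double-bonded to C2, and C2 in turn carries the ketene oxygen. On the other partner, C4 is the aldehyde carbon: it bears one hydrogen and the aryl ring, and it is double-bonded to O7. That ring has a trifluoromethyl group meta to C4. The step as drawn: `O=[C:2]=[CH:6]Br.FC(F)(F)c1cccc([CH:4]=[O:7])c1>>O=[C:2]1[C@H:6](Br)[C@@H:4](c2cccc(C(F)(F)F)c2)[O:7]1`.

The step drawn here, read from left to right, is a [2+2] cycloaddition of a ketene with a carbonyl compound to a beta-lactone.

C6-C4 forms and C2-O7 forms. C6-C2 drops to a single bond, and C4-O7 drops to a single bond. The drawn product carries a four-membered ring, with the bromine and the aryl ring on neighbouring ring carbons.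

The forecaster reasoned that C2 should be the electrophilic centre, and that the bromine should make it more so. It reasoned that the lone pairs of O7 should be the natural nucleophile toward C2. The forecaster expected C2-O7 to change before C6-C4, and that C6 would close onto C4 only past the barrier. It pictured a path in two stages under one transition state, with oxygen-carbon bonding and then carbon-carbon closing. The forecaster thought that charge separation with no catalyst to ease it should weigh on the barrier. The forecaster concluded that a transition state with one bond largely formed and the other barely begun should count as central.

On to the path itself. What follows is electronic energy at B3LYP-D3(BJ)/def2-SVP in the gas phase wherever nothing else is named, with each barrier counted from the complex of the two partners. Bond orders are Wiberg bond orders in the IAO basis.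

For C6-C4 and C2-O7, at 26% of the stretch of the path in which the bonds change the electronic energy at B3LYP-D3(BJ)/def2-SVP in the gas phase is 18.4 kcal/mol above the complex of the two partners, with C6-C4 at 2.57 Å (bond order 0.18), C2-O7 at 1.69 Å (0.51).

Where does the transition state lie? The transition state comes at 29% of the stretch of the path in which the bonds change. The blind forecast that the transition state would be central does not hold: the two forming bonds have made 39% of their change in bond order at the transition state, on average: by that measure (under 40% early, over 60% late) it is early; where it lies on the way, in per cent of the stretch, is another measure.

The height of that saddle comes out as a barrier of 23.2 kcal/mol in electronic energy above the complex of the two partners at ωB97M-V/def2-TZVP//B3LYP-D3(BJ)/def2-SVP in the gas phase. Beside it stands a barrier of 18.6 kcal/mol in electronic energy above the complex of the two partners at B3LYP-D3(BJ)/def2-SVP in the gas phase. The blind forecast of 27.0 kcal/mol for the barrier in electronic energy above the complex of the two partners at B3LYP-D3(BJ)/def2-SVP in the gas phase lies 8.4 kcal/mol over the calculated value.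

Do C2-O7 and C6-C4 change together or one after the other? The blind forecast that C2-O7 would change before C6-C4 along the path holds: along the path C2-O7 changes before C6-C4. C2-O7 reaches half of its change at 27% of the stretch of the path in which the bonds change, and C6-C4 reaches half of its change at 56% of that stretch.

As for the shape of the path, the blind forecast that the path would run in two stages does not hold: the path runs in one stage.

Back to C6-C4 and C2-O7: at 99% of the stretch of the path in which the bonds change the electronic energy at B3LYP-D3(BJ)/def2-SVP in the gas phase is 4.0 kcal/mol below the complex of the two partners, with C6-C4 at 1.67 Å (bond order 0.91), C2-O7 at 1.38 Å (0.99).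

The point at 99% of that stretch is not the path's end: its energy stands 20.5 kcal/mol above the minimum at the product end of the path. The calculation finds a reaction energy of -24.5 kcal/mol in electronic energy between the minima at the two ends of the path at B3LYP-D3(BJ)/def2-SVP in the gas phase.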